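Let us begin with what the drawing shows us: `Clc1ccc([N:1]=[N+:3]=[N-:5])cc1.CN(C)[CH:8]=[CH2:7]>>CN(C)[C@H:8]1[N:1](c2ccc(Cl)cc2)[N:3]=[N:5][CH2:7]1`. The azide carries its chlorophenyl ring on N1, and N5 is the bare terminal nitrogen. On the alkene the dimethylamino group stands on C8, and C7 is a methylene end. N1 bonds to C8 and N5 bonds to C7, so a ring of five atoms closes; N1-C8 and N5-C7 are the two new bonds.

As drawn, from left to right, this step is a 1,3-dipolar cycloaddition of an azide to an alkene.

Now we ask what the word barrier stands for on this board. How high is this saddle point? In which kind of energy do we quote it, and from which zero do we count? Here the level is ωB97M-V/def2-TZVP//B3LYP-D3(BJ)/def2-SVP in the gas phase, energies are told in electronic energy and a barrier is measured from the separated molecules, save where something else is named. We take that as our starting line, and the climb comes out as a barrier of 13.1 kcal/mol at ωB97M-V/def2-TZVP//B3LYP-D3(BJ)/def2-SVP in the gas phase, in electronic energy, above the separated molecules.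

Let us walk through the kinds of energy, one at a time. Zero-point energy is the vibrational energy that a molecule keeps even in its lowest vibrational state. With it on board, we reach a barrier of 14.3 kcal/mol at ωB97M-V/def2-TZVP//B3LYP-D3(BJ)/def2-SVP in the gas phase, in electronic energy with zero-point energy, above the separated molecules. Enthalpy comes next, and we write down a barrier of 13.9 kcal/mol at ωB97M-V/def2-TZVP//B3LYP-D3(BJ)/def2-SVP in the gas phase, in enthalpy, above the separated molecules. What happens to the number once free energy enters? The calculation places the saddle point at a barrier of 26.5 kcal/mol at ωB97M-V/def2-TZVP//B3LYP-D3(BJ)/def2-SVP in the gas phase, in free energy (harmonic, 1 atm), above the separated molecules. Turning to the low modes, we arrive at a barrier of 27.7 kcal/mol at ωB97M-V/def2-TZVP//B3LYP-D3(BJ)/def2-SVP in the gas phase, in free energy (low modes after Grimme, 1 atm), above the separated molecules. Then we take up the standard state, and the board carries a barrier of 25.8 kcal/mol at ωB97M-V/def2-TZVP//B3LYP-D3(BJ)/def2-SVP in the gas phase, in free energy (low modes after Grimme, 1 M), above the separated molecules.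

Now for the starting point of the count. Up to here we have stood at the separated molecules. The two molecules also form a complex at the reactant end of the path, and that minimum is a zero of its own. On the board this zero brings a barrier of 19.9 kcal/mol at ωB97M-V/def2-TZVP//B3LYP-D3(BJ)/def2-SVP in the gas phase, in electronic energy, above the complex of the two partners. In free energy, we note a barrier of 21.1 kcal/mol at ωB97M-V/def2-TZVP//B3LYP-D3(BJ)/def2-SVP in the gas phase, in free energy (low modes after Grimme, 1 atm), above the complex of the two partners.

How far apart do the two zeros lie? Counted from the complex of the two partners the barrier in electronic energy at B3LYP-D3(BJ)/def2-SVP in the gas phase is 9.0 kcal/mol higher than counted from the separated molecules. Keep basis-set superposition in mind: with a double-zeta basis, partners that sit close use each other's basis functions, so the complex and the saddle point both come out a few kcal/mol too low relative to the separated molecules.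

Where does the step lead us?

We find a -15.7 kcal/mol reaction energy at B3LYP-D3(BJ)/def2-SVP in the gas phase, in electronic energy, between the minima at the two ends of the path.

We also find a -21.6 kcal/mol reaction energy at ωB97M-V/def2-TZVP//B3LYP-D3(BJ)/def2-SVP in the gas phase, in electronic energy, between the minima at the two ends of the path.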